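`C[Se@@:7](=[O:4])[CH2:5][CH2:6]c1cccc(C#N)c1>>C[Se:7][OH:4].N#Cc1cccc([CH:6]=[CH2:5])c1`

`CC(=O)N[CH2:6][CH2:5][Se@@:7](C)=[O:4]>>CC(=O)N[CH:6]=[CH2:5].C[Se:7][OH:4]`

Taken from left to right as drawn, the one reaction is a selenoxide syn elimination and so is the other.

The group on C6 is the single change: a 3-cyanophenyl ring in the 3-cyanophenyl member, an acetamido group in the acetamido member. The left-hand side of each reaction is one molecule, in which Se7 carries a methyl group, O4 and C5, and C6 carries H6 and the changed group. The right-hand side of each reaction is two separate molecules. One is a small selenium compound, with a methyl group and O4 on Se7. The other is an alkene built on C5 and C6. In both members the H6-O4 bond forms, the H6-C6 bond breaks, the C5-Se7 bond breaks, Se7-O4 drops to a single bond, and C6-C5 rises to a double bond. The changed group sits directly on C6, an atom whose bonds change, on both sides: on the left-hand side on a saturated carbon, on the right-hand side on a carbon of the alkene. In the 3-cyanophenyl member a ring carbon is bonded to C6, and the cyano group stands further off, at the meta position of the ring. In the acetamido member a nitrogen is bonded to C6, and the carbonyl group stands on that nitrogen.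

A difference of 1.0 kcal/mol or less is too close to call; above that, the lower reaction energy is the more negative or less positive one; gas phase and electronic energy are common to the four reaction energies; structures are not part of the comparison: reactants and products are those optimised at B3LYP-D3(BJ)/def2-SVP for both levels; one definition serves both members: right-hand side less left-hand side, taken between the separate, relaxed molecules of the two sides.

The 3-cyanophenyl member has a reaction energy of 2.2 kcal/mol at B3LYP-D3(BJ)/def2-SVP, the acetamido member one of 0.1 kcal/mol; the acetamido member's reaction energy is the lower of the two, by 2.1 kcal/mol.

Taken at B3LYP-D3(BJ)/def2-TZVP, the reaction energy is 2.0 kcal/mol in the 3-cyanophenyl member's case and -0.1 kcal/mol in the acetamido member's; the acetamido member's reaction energy is the lower of the two, by 2.1 kcal/mol.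

The acetamido member's reaction energy less the 3-cyanophenyl member's equals the energy of an exchange on paper, in which the acetamido member's reaction runs forwards and the 3-cyanophenyl member's backwards.

As the level changes, the 3-cyanophenyl member's reaction energy shifts by -0.2 kcal/mol, the acetamido member's by -0.2 kcal/mol; the difference is -2.1 kcal/mol both times: unchanged to the tenth.

The count for this class covers 62 pairs built from 64 reactions: by size, reaction energies shift by 0.4 kcal/mol in the median and differences change by 0.3 kcal/mol; eight in ten differences change by no more than 0.8 kcal/mol; 46 pairs can be ranked at B3LYP-D3(BJ)/def2-SVP, and at B3LYP-D3(BJ)/def2-TZVP the ranking is unchanged in 43, reversed in none and lost, as too close, in 3; this pair was itself counted.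

For a pair of the class that was not counted, the difference at B3LYP-D3(BJ)/def2-SVP serves as the estimate at B3LYP-D3(BJ)/def2-TZVP, to within 0.8 kcal/mol eight times out of ten; of the 46 ranked pairs the ranking survives in 43; the 0.3 kcal/mol of a difference compares with 0.4 kcal/mol for a reaction energy on its own: larger, though not double; the counts compare one setting with the other and give no verdict on either level.

The rule holds exactly here: the difference is the same to the tenth at both settings; and the acetamido member keeps the lower reaction energy from B3LYP-D3(BJ)/def2-SVP to B3LYP-D3(BJ)/def2-TZVP.

How often such an estimate holds was counted on some computed cases of the class; for further cases it may hold less often.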